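Two oxygen substituents flank the reacting pair of carbons in `C[O:4][C:9][CH2:2]OC(F)(F)F>>C[O:4]/[CH:9]=[CH:2]\OC(F)(F)F`. On the left, C9 carries a methoxy group through O4, has C2 as its other neighbour and bears no hydrogen. C2 carries the trifluoromethoxy group through its oxygen and also bears two hydrogens, one of which is H2.

As drawn, from left to right, this step is a 1,2-shift of hydrogen in a singlet carbene.

Read from the drawing, H2-C9 forms and H2-C2 breaks, while C2-C9 rises to a double bond. H2 is the one atom that passes from one carbon to the other. C9 ends with three neighbours, C2 also ends with three, and each carbon keeps its oxygen substituent.

The drawing gives no energy, and a barrier belongs to a level of theory. The saddle point and the minima on both sides were optimised at B3LYP-D3(BJ)/def2-SVP in gas phase, and every other level named here is a single point on those geometries. What barrier belongs to the level of the optimisation? What number stands in its place when the dispersion term is left out, when the basis set is changed, and when functional and basis set are both exchanged? And what of the reaction energy at each of these levels?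

Unless something else is named, an energy here is an electronic energy at B3LYP-D3(BJ)/def2-SVP in the gas phase and a barrier is counted from the reactant at its lowest located minimum. For this step the calculation finds a barrier that comes to 18.8 kcal/mol in electronic energy above the reactant at its lowest located minimum at B3LYP-D3(BJ)/def2-SVP in the gas phase. The single point that leaves out the dispersion term comes with a barrier that comes to 18.7 kcal/mol in electronic energy above the reactant at its lowest located minimum at B3LYP/def2-SVP//B3LYP-D3(BJ)/def2-SVP in the gas phase. Next in line is a change of basis set alone, which gives a barrier that comes to 20.2 kcal/mol in electronic energy above the reactant at its lowest located minimum at B3LYP-D3(BJ)/def2-TZVP//B3LYP-D3(BJ)/def2-SVP in the gas phase. A different functional and a different basis set at once yield a barrier that comes to 20.3 kcal/mol in electronic energy above the reactant at its lowest located minimum at ωB97X-D/6-311+G(d,p)//B3LYP-D3(BJ)/def2-SVP in the gas phase.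

Now the product side of the step, taken through the levels in the same order. The optimisation level itself has a reaction energy of -48.6 kcal/mol in electronic energy between the reactant and the product, each at its lowest located minimum at B3LYP-D3(BJ)/def2-SVP in the gas phase. The single point that leaves out the dispersion term has a reaction energy of -48.2 kcal/mol in electronic energy between the reactant and the product, each at its lowest located minimum at B3LYP/def2-SVP//B3LYP-D3(BJ)/def2-SVP in the gas phase. The change of basis set alone brings a reaction energy of -46.3 kcal/mol in electronic energy between the reactant and the product, each at its lowest located minimum at B3LYP-D3(BJ)/def2-TZVP//B3LYP-D3(BJ)/def2-SVP in the gas phase. The exchange of both functional and basis set brings a reaction energy of -45.9 kcal/mol in electronic energy between the reactant and the product, each at its lowest located minimum at ωB97X-D/6-311+G(d,p)//B3LYP-D3(BJ)/def2-SVP in the gas phase.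

All of this concerns one saddle point and its two minima, and it names no level as the right one. How far do the barriers lie from the value at the level of the optimisation? For the dispersion term, at B3LYP-D3(BJ)/def2-SVP, in electronic energy, the D3(BJ) dispersion term moves the barrier, counted from the reactant at its lowest located minimum, by 0.1 kcal/mol: the two values count as about the same. For the change of basis set alone, from B3LYP-D3(BJ)/def2-SVP to B3LYP-D3(BJ)/def2-TZVP//B3LYP-D3(BJ)/def2-SVP the barrier, counted from the reactant at its lowest located minimum, rises by 1.4 kcal/mol; both barriers are in electronic energy in the gas phase. For the exchange of functional and basis set at once, from B3LYP-D3(BJ)/def2-SVP to ωB97X-D/6-311+G(d,p)//B3LYP-D3(BJ)/def2-SVP the barrier, counted from the reactant at its lowest located minimum, rises by 1.5 kcal/mol; both barriers are in electronic energy in the gas phase.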